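Two bonds have to break in `O=[C:3]1[CH2:9]/[C:8](=C/c2ncco2)[O:5]1>>O=[C:3]=[O:5].C(c1ncco1)=[C:8]=[CH2:9]`: C9-C3 and O5-C8, and no new pair of atoms is joined. The step drawn here, read from left to right, is a loss of carbon dioxide from a 4-alkylidene beta-lactone to an allene. The reactant `O=[C:3]1[CH2:9]/[C:8](=C/c2ncco2)[O:5]1` is built on a four-membered ring of C3, C9, C8 and O5. C3 is the carbonyl carbon of the lactone: it carries a doubly bonded oxygen and has single bonds to O5 and to the methylene carbon C9. C8 stands between O5 and C9 and carries an exocyclic double bond to a methine carbon. That methine carbon bears an oxazole ring, attached through the ring carbon that stands between its nitrogen and its oxygen. One product, `O=[C:3]=[O:5]`, holds C3 with O5 and the carbonyl oxygen, and C3-O5 rises to a double bond. The other product, `[CH2:9]=[C:8]=Cc1ncco1`, is the allene, in which C9-C8 rises to a double bond: C9 is its methylene end, C8 its central carbon, and the methine carbon with the oxazole ring its substituted end. Barriers are heights above the reactant at its lowest located minimum; barriers are told in electronic energy, at B3LYP-D3(BJ)/def2-SVP; nothing was optimised in a solvent model: the gas-phase geometries are kept, and the energy in such a model is computed on them as they are. This step's barrier is 51.7 kcal/mol in the gas phase and 50.8 kcal/mol in a conductor-like polarizable continuum model of acetonitrile; the shift with the change of medium is -0.9 kcal/mol. Across the 60 steps counted in this class, the median shift of the barrier is -2.1 kcal/mol; eight of ten lie between -3.6 kcal/mol and -0.5 kcal/mol; this step, itself counted, lies within that span. As for a further step of this class, take 2.1 kcal/mol off its barrier in the gas phase to estimate the one in the conductor-like model of acetonitrile, the margin being 1.6 kcal/mol, the span's greatest distance from the median; the margin takes up the spread of the shift: how near a continuum model comes to a real solvent is another matter; the margin of this class is larger than half of its median shift (1.6 kcal/mol against 2.1 kcal/mol): in eight of ten counted steps the barrier shifts the same way, by -3.6 kcal/mol at one end and -0.5 kcal/mol at the other. Worked through for this step, 51.7 kcal/mol less 2.1 kcal/mol equals 49.6 kcal/mol; the barrier computed in the conductor-like model of acetonitrile is 50.8 kcal/mol, so that 1.2 kcal/mol lies between the two, inside the margin; the barrier in the gas phase, left as it is, lies 0.9 kcal/mol from the value computed in the conductor-like model of acetonitrile: nearer than the rule's estimate.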